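Which groups sit on the reacting atoms? Drawn in full, the step is `[CH2:9]=[S+:2][O-:6].C/[CH:8]=[CH:3]\c1cc(F)cc(F)c1>>C[C@@H:8]1[O:6][S:2][CH2:9][C@@H:3]1c1cc(F)cc(F)c1`. On the left stands a chain of three heavy atoms: C9, a methylene end, is double-bonded to S2, and S2 carries O6. S2 bears a formal positive charge and O6 a formal negative one. Beside this chain stands an alkene whose double bond joins C8 and C3. C8 carries a methyl group and one hydrogen. C3 carries one hydrogen and a phenyl ring with a fluorine atom at each of its two meta positions. The methyl group and the ring stand on the same side of the double bond as drawn.

Which end meets which? The product settles it. There C9 is bonded to C3, the carbon with the aryl ring, and O6 is bonded to C8, the carbon with the methyl group. S2 stays between C9 and O6.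

What does the product look like? Walking round it from C8 gives O6, S2, C9, C3 and back to C8: a saturated ring of five atoms, with sulfur and oxygen side by side. The methyl group stays on C8 and the aryl group on C3, and both carbons are stereocentres as drawn. No formal charge remains.

Which bonds change? Two bonds form, C9-C3 and O6-C8. C9-S2 drops to a single bond, and so does C3-C8. Nothing leaves: every atom of both reactants ends up in the one product. At the transition state the reacting atoms form a ring of five atoms, and the shape is exo.

How high is the barrier to that saddle point?

Energies are electronic, at B3LYP-D3(BJ)/def2-SVP; the barrier is counted from the complex of the two partners; each number in a solvent rests on single points at the gas-phase geometries and is set against the gas phase; 0.5 kcal/mol or less counts as about the same. The calculation finds a barrier of 18.7 kcal/mol in the gas phase for this step.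

In acetonitrile the conductor-like model raises the barrier by 0.4 kcal/mol and SMD lowers it by 0.6 kcal/mol: the first counts as about the same as in the gas phase. In toluene the conductor-like model raises the barrier by 0.2 kcal/mol and SMD lowers it by 0.7 kcal/mol: the first counts as about the same as in the gas phase. Acetonitrile and toluene leave the barrier about where the other does, 0.2 kcal/mol apart, both in the conductor-like model.

The charges are IAO charges. The labelled atoms are C9, S2 and O6 of the sulfur-bearing reactant and C3 and C8 of the alkene; at them C9-C3 and O6-C8 form, and C9-S2 and C3-C8 drop to a single bond. Signs aside, the labelled atoms bear 0.52 e less charge at the transition state than at the reactant end of the path. Of every 100 steps computed alike whose labelled atoms bear over 0.10 e less charge, signs aside, at the transition state, acetonitrile in the conductor-like model lowers the barrier in 31, leaves it about the same in 35 and raises it in 34: this step is one of the 35 with about the same barrier; in SMD acetonitrile lowers this step's barrier. This step's gas-phase barrier is better taken from ωB97M-V/def2-TZVP, which on the same geometries gives 25.8 kcal/mol.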